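Notes on `CO[C@:9]12[CH:8]=[CH:2][C@H:11]([C:4](=O)[O:6]1)[C:5](C)=[C:10]2OC>>CO[c:9]1[cH:8][cH:2][cH:11][c:5](C)[c:10]1OC.O=[C:4]=[O:6]`. Start with the groups on the left side. C9 carries a methoxy group and is bonded to O6, C8 and C10. C11 carries a hydrogen and is bonded to C4, C2 and C5. C10, next to C9, carries a second methoxy group, and C5, next to C11, carries a methyl group; C5 and C10 share a double bond, as do C2 and C8. C4 carries a carbonyl oxygen and is bonded to O6, so C4 and O6 form a bridge between C11 and C9.

The step drawn here, read from left to right, is a retro-Diels-Alder loss of carbon dioxide from the bicyclic adduct of a 2-pyrone and an alkyne.

Two bonds break, C11-C4 and C9-O6. C4 leaves with O6 as carbon dioxide, and C9, C8, C2, C11, C5 and C10 stay behind as a benzene ring.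

The forecaster judged the trade of the bicycle for carbon dioxide and a benzene ring to be strongly favourable. It reasoned that the transition state should therefore be early. The forecaster expected C9-O6 to change ahead of C11-C4. Stretching C9-O6 should build positive character at C9, and the neighbouring methoxy oxygens should stabilize it, though the forecaster was probably mistaken to count the one on C10, as only the one on C9 can donate to that charge by resonance. The forecaster thought C11-C4 had no such help. It concluded that the path should run in one stage with no intermediate. The forecaster reasoned that the electron-rich bridgehead and the benzene ring in the product should make the barrier easier to cross. It guessed a figure for that barrier.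

Energies are given in electronic energy at B3LYP-D3(BJ)/def2-SVP in the gas phase, unless something else is named, and a barrier is counted from the minimum at the reactant end of the path. Bond orders are Wiberg bond orders in the IAO basis and charges are IAO charges.

Where does the transition state lie? The transition state comes at 31% of the stretch of the path in which the bonds change. Look at C11-C4 and C9-O6 there: 31% into the stretch of the path in which the bonds change, the electronic energy at B3LYP-D3(BJ)/def2-SVP in the gas phase stands at 7.4 kcal/mol above the minimum at the reactant end of the path; C11-C4 is 1.65 Å long (bond order 0.76), C9-O6 is 1.92 Å long (0.42). On its position: the blind forecast that the transition state would be early holds: judged by how far the bond changes have come at the transition state, 33% on average (under 40% early, over 60% late), the transition state is early; the per cent of the stretch says where it lies on the way, which is another measure. The blind forecast that the path would run in one stage holds: the path has a single stage.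

Do the two bonds change together or one after the other? The forecast that C9-O6 would change before C11-C4 along the path holds: along the path C9-O6 changes before C11-C4. Bond by bond, C9-O6 is half changed at 31% of the stretch of the path in which the bonds change, while C11-C4 is half changed at 57% of that stretch.

How high is the climb? The calculation finds an 11.1 kcal/mol barrier in electronic energy above the minimum at the reactant end of the path at ωB97M-V/def2-TZVP//B3LYP-D3(BJ)/def2-SVP in the gas phase. Beside it stands a 7.4 kcal/mol barrier in electronic energy above the minimum at the reactant end of the path at B3LYP-D3(BJ)/def2-SVP in the gas phase. The blind forecast of 27.0 kcal/mol for the barrier in electronic energy above the minimum at the reactant end of the path at B3LYP-D3(BJ)/def2-SVP in the gas phase was 19.6 kcal/mol too high.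

Next stop, C11-C4 and C9-O6 again: 97% into the stretch of the path in which the bonds change, the electronic energy at B3LYP-D3(BJ)/def2-SVP in the gas phase stands at 24.9 kcal/mol below the minimum at the reactant end of the path; C11-C4 is 2.40 Å long (bond order 0.08), C9-O6 is 2.41 Å long (0.02). At 97% of that stretch the path is not yet at its end: the energy there lies 26.0 kcal/mol above the minimum at the product end of the path. The whole step comes with a reaction energy of -50.9 kcal/mol in electronic energy between the minima at the two ends of the path at B3LYP-D3(BJ)/def2-SVP in the gas phase.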